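Two dienes, `[CH2:4]=[CH:9][C:6](=[CH2:3])S(C)(=O)=O` and `[CH2:4]=[CH:9][C:6](=[CH2:3])CC`, each add to `[CH2:2]=[CH:7]C=O`, and they differ in the group on C6: methylsulfonyl in one, ethyl in the other. The new bonds are C3-C2 and C4-C7, and they close a six-membered ring. C6 forms no new bond itself, but it is joined to C3, a carbon that does. The aldehyde group sits on C7. In the product the ring keeps one double bond, C9-C6, with the varied group on C6.

The forecaster reasoned that the ethyl group would act as a weak donor and slightly raise the highest occupied orbital of the diene, which would favour the pairing with an electron-poor partner. The methylsulfonyl group was expected to lower that orbital and to pull electron density from C3 and C4. Both partners would then be electron-poor, a mismatched pairing that should raise the barrier. The forecaster thought that the orientation as drawn would suit a donor on C6 and penalise an acceptor there. The forecaster concluded that the ethyl member would have the lower barrier, and it estimated how wide the gap would be.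

Energies are given in electronic energy at ωB97M-V/def2-TZVP//B3LYP-D3(BJ)/def2-SVP in the gas phase, unless something else is named, and a barrier is counted from the separated molecules. Now the direction of the effect. The blind forecast that the ethyl member would have the lower barrier does not hold: the barrier in electronic energy above the separated molecules at ωB97M-V/def2-TZVP//B3LYP-D3(BJ)/def2-SVP in the gas phase for the ethyl member, 17.4 kcal/mol, is higher than that for the methylsulfonyl member, 14.2 kcal/mol. In the calculation, the barrier in electronic energy above the separated molecules at ωB97M-V/def2-TZVP//B3LYP-D3(BJ)/def2-SVP in the gas phase of the ethyl member lies 3.2 kcal/mol above that of the methylsulfonyl member. On the size of that difference, the blind forecast of 3.0 kcal/mol for the gap by which the ethyl member would lie below the other, both barriers taken in electronic energy above the separated molecules at ωB97M-V/def2-TZVP//B3LYP-D3(BJ)/def2-SVP in the gas phase, came out 6.2 kcal/mol too large.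

Both transition states are exo, with the aldehyde group s-cis to the reacting C2-C7 double bond and with a ring of six reacting atoms. Bond orders are Wiberg bond orders in the IAO basis, at B3LYP-D3(BJ)/def2-SVP. The varied group stands beside C3. The next bond to ask about is C3-C2, then C4-C7. The optimised structure of the sulfonyl diene gives the pair: C4-C7 at the transition state of the methylsulfonyl member, 2.56 Å, is longer than C3-C2, 2.07 Å, and C3-C2 is further along than C4-C7 at the transition state of the methylsulfonyl member. Next comes the ethyl diene: C3-C2 at the transition state of the ethyl member, 2.05 Å, is shorter than C4-C7, 2.59 Å, and at the transition state of the ethyl member, C4-C7 is less advanced than C3-C2. Set side by side, the two members are about the same in the C4-C7 distance, the C3-C2 distance, the share of its change in bond order that C4-C7 has made and the share of its change in bond order that C3-C2 has made, all at the transition state. On the position along the path, the transition state is early in both members.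

The step ends in the six-membered ring of each product, and for that end point the reaction energy in electronic energy between the separate, relaxed molecules of the two sides at ωB97M-V/def2-TZVP//B3LYP-D3(BJ)/def2-SVP in the gas phase for the methylsulfonyl member, -49.6 kcal/mol, is lower than that for the ethyl member, -45.8 kcal/mol. Last comes the pair of barriers once more: the barrier in electronic energy above the separated molecules at B3LYP-D3(BJ)/def2-SVP in the gas phase for the ethyl member, 9.8 kcal/mol, is higher than that for the methylsulfonyl member, 7.1 kcal/mol.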